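`[H]/N=[C:1](/[NH2:8])[C:3]1(C)C[C:2]1=C`

Two bonds carry this rearrangement: C2-N8 forms and C3-C2 breaks. The starting material is `[H]/N=[C:1](/[NH2:8])[C:3]1(C)C[C:2]1=C`, a cyclopropane whose ring carbon C3 holds a methyl group and the amidine carbon C1, and whose ring carbon C2 holds an exocyclic methylene group. N8 is the amino nitrogen on C1. It is joined to C1, C1 to C3, and C3 to C2, so a new link from N8 to C2 draws these four atoms into a ring at the moment of reaction.

The product is `[H]/N=[C:1]1/[NH2+:8][C:2](=C)C[C-:3]1C`. In it the three-membered ring is gone and a five-membered ring has taken its place, running from C1 through N8 to C2, on through the ring methylene carbon to C3, and back to C1. As drawn, N8 keeps both of its hydrogens and bears a positive formal charge, while C3 bears a negative one. The exocyclic methylene group stays on C2, and the imine nitrogen stays on C1.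

That leaves some questions for a chemist who wants to know what this step costs. How high is the barrier? Where along the path does the transition state lie? And what do the two bonds look like at the two ends of the stretch in which they change?

Two conventions are needed to read the numbers. For the bonds, by bond order is meant the Wiberg bond order in the IAO basis, by charge the IAO charge. For the energies, unless something else is named, an energy here is an electronic energy at B3LYP-D3(BJ)/def2-SVP in the gas phase, and a barrier is counted from the minimum at the reactant end of the path.

Start near the reactant end and look at the gap between the amino nitrogen and the ring carbon it has to reach, and at the cyclopropane bond that has to open. The calculation finds that 5% into the stretch of the path in which the bonds change, the electronic energy at B3LYP-D3(BJ)/def2-SVP in the gas phase stands at 27.7 kcal/mol above the minimum at the reactant end of the path; C2-N8 is 2.31 Å long (bond order 0.05), C3-C2 is 1.59 Å long (0.88).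

Next, the top of the path. According to the calculation, the transition state comes at 54% of the stretch of the path in which the bonds change. As for its character, judged by how far the bond changes have come, the transition state is central. The four reacting atoms there are worth a look, with the same two distances in view: 54% into the stretch of the path in which the bonds change, the electronic energy at B3LYP-D3(BJ)/def2-SVP in the gas phase stands at 59.6 kcal/mol above the minimum at the reactant end of the path; C2-N8 is 1.88 Å long (bond order 0.47), C3-C2 is 1.91 Å long (0.48).

What of the progress of each bond by itself? For the new bond to nitrogen, C2-N8 is half changed at 55% of the stretch of the path in which the bonds change. For the ring bond, C3-C2 is half changed at 54% of that stretch. On the form of the path as a whole, the path has a single stage.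

Now the cost. The calculation gives a 59.6 kcal/mol barrier in electronic energy above the minimum at the reactant end of the path at B3LYP-D3(BJ)/def2-SVP in the gas phase. An energy from the second method on the same geometry gives a 63.3 kcal/mol barrier in electronic energy above the minimum at the reactant end of the path at ωB97M-V/def2-TZVP//B3LYP-D3(BJ)/def2-SVP in the gas phase.

Last, move to the product end, where the five-membered ring with its two formal charges is the thing to inspect. The same two distances tell where the atoms stand, and the energy tells where the molecule sits relative to its starting point: 98% into the stretch of the path in which the bonds change, the electronic energy at B3LYP-D3(BJ)/def2-SVP in the gas phase stands at 36.0 kcal/mol above the minimum at the reactant end of the path; C2-N8 is 1.50 Å long (bond order 0.93), C3-C2 is 2.16 Å long (0.10).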